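`C/[C:4](CC#N)=[S+:1]\[O-:9].C[C:6]#[C:2]Br>>C[C@@:4]1(CC#N)[S:1][O:9][C:2](Br)=[C:6]1C`

`CCC/[C:4](C)=[S+:1]/[O-:9].C[C:6]#[C:2]Br>>CCC[C@:4]1(C)[S:1][O:9][C:2](Br)=[C:6]1C`

The pair shown is made of two reactions of a single class: from left to right as drawn, a 1,3-dipolar cycloaddition of a sulfine (a thiocarbonyl oxide) to an alkyne each time.

The two reactions differ in one group: C4 of the sulfine carries a cyanomethyl group in the cyanomethyl member and a propyl group in the propyl member. Each left-hand side consists of two separate molecules. One is the sulfine, in which C4 is doubly bonded to S1, S1 bears the positive formal charge and O9, bonded to S1, bears the negative one; C4 also carries a methyl group. The other, common to both members, is the alkyne, with a triple bond C6-C2, a methyl group on C6 and bromine on C2. Each right-hand side is one molecule without formal charges, a five-membered ring of C4, S1, O9, C2 and C6. Two new bonds close that ring: C4-C6 and O9-C2. No pair of atoms bonded on the left-hand side is parted on the right-hand side. C4-S1 drops to a single bond, and C6-C2, triple on the left-hand side, stands as a double bond on the right-hand side. The changed group sits directly on C4, an atom whose bonds change, on both sides: on the sulfine carbon at the left, and on the ring carbon joined to S1 and C6 at the right.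

The structures of reactants and products were optimised once, in the gas phase, and both media use them; for both members the reaction energy is taken between the separate, relaxed molecules of the two sides, right-hand side less left-hand side; lower means more negative or less positive, and a lower member is named only where the two differ by more than 1.0 kcal/mol; only the medium changes; the reaction energies stay electronic and at B3LYP-D3(BJ)/def2-SVP.

In the gas phase the reaction energy of the cyanomethyl member is -62.4 kcal/mol and that of the propyl member -60.9 kcal/mol: the cyanomethyl member is lower in reaction energy by 1.5 kcal/mol.

In a conductor-like polarizable continuum model of acetonitrile the cyanomethyl member shows a reaction energy of -58.1 kcal/mol, the propyl member one of -56.4 kcal/mol: a difference of 1.7 kcal/mol, and the cyanomethyl member lies lower.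

Subtracting the cyanomethyl member's reaction energy from the propyl member's gives the energy of a formal exchange: the propyl member's reaction forwards, the cyanomethyl member's backwards.

Between the gas phase and the conductor-like model of acetonitrile the shifts in reaction energy are +4.3 kcal/mol for the cyanomethyl member, +4.5 kcal/mol for the propyl member; that takes the difference from +1.5 kcal/mol to +1.7 kcal/mol: a change of 0.2 kcal/mol.

In this class, where 566 pairs of 461 reactions are counted, the median sizes are 4.7 kcal/mol for the shift of a reaction energy and 0.5 kcal/mol for the change of a difference; in eight pairs out of ten the change stays at 1.0 kcal/mol or less; ranking is possible in the gas phase for 435 pairs: in the conductor-like model of acetonitrile the ranking comes out the same in 411, opposite in 1, too close to call in 23; this pair was itself counted.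

For one more pair from the class, no correction is applied: the difference in the gas phase is taken over in the conductor-like model of acetonitrile, and eight times out of ten that misses by 1.0 kcal/mol or less; of the 435 ranked pairs the ranking survives in 411; for a single reaction energy the median shift is 4.7 kcal/mol, two times the difference's 0.5 kcal/mol or more; what is measured is the change of medium, not the error of the continuum model.

Carried over unchanged, this pair's difference would be off by 0.2 kcal/mol, within the 1.0 kcal/mol allowed; and the cyanomethyl member keeps the lower reaction energy from the gas phase to the conductor-like model of acetonitrile.

How often such an estimate holds was counted on some computed cases of the class; for further cases it may hold less often.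

A basis as small as def2-SVP describes oxidised sulfur poorly. With the geometries unchanged, a better level, ωB97M-V/def2-TZVP, gives gas-phase reaction energies of -52.8 kcal/mol for the cyanomethyl member and -51.1 kcal/mol for the propyl member.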